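The forecaster thought of sulfur on seeing the two structures, and it pictured a large, polarizable atom at the end of one reactant. The step as drawn is `Clc1ccccc1[C:1]#[N+:3][S-:7].C[C:6]#[C:2]Br>>C[c:6]1[s:7][n:3][c:1](-c2ccccc2Cl)[c:2]1Br`. The step drawn here, read from left to right, is a 1,3-dipolar cycloaddition of a nitrile sulfide to an alkyne. Partner A is `[S-:7][N+:3]#[C:1]c1ccccc1Cl`, which bears C1, N3 and S7, and partner B is `C[C:6]#[C:2]Br`, which bears C2 and C6. In partner A, C1 carries the benzene ring with its ortho chlorine, N3 stands between C1 and S7 with a formal positive charge, and S7 ends the chain with a formal negative charge. In partner B, C2 carries the bromine and C6 carries the methyl group, and these two carbons are joined by a triple bond. New bonds form at C1-C2 and S7-C6. The product `C[c:6]1[s:7][n:3][c:1](-c2ccccc2Cl)[c:2]1Br` contains a five-membered ring. Its methyl group stands on C6, next to S7, and its bromine stands on C2, next to C1, which keeps the chlorinated benzene ring.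

The forecaster reasoned that the long equilibrium length of a sulfur-carbon bond would keep S7-C6 the wider of the two separations at the transition state. It also thought that this bond would form over a flatter region of the surface. C1-C2 was expected to be the tighter contact, and the forecaster guessed a separate length for each bond. The forecaster judged the dipole to be of limited intrinsic reactivity and the alkyne to be unactivated. The entropic cost of bringing two molecules together should raise the free-energy barrier further. The forecaster assumed that the pi systems would be only partly disrupted at the transition state, and it reasoned that the product ring would be unformed there. The forecaster concluded that the transition state would be early.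

Geometry comes next, beginning with the carbon-carbon contact. The computed path ends with a C1-C2 distance of 1.44 Å at the product end of the path, and the optimised structure on it has a C1-C2 distance of 2.36 Å at the transition state. The forecast of 2.20 Å for C1-C2 came out 0.16 Å too short. The sulfur end comes under the same measure. The path closes with an S7-C6 distance of 1.73 Å at the product end of the path, and the optimised structure has an S7-C6 distance of 2.73 Å at the transition state. The forecast of 2.60 Å for S7-C6 came out 0.13 Å too short, which counts as a hit.

The charges are IAO charges and the bond orders are of Wiberg's kind, in the IAO basis, at B3LYP-D3(BJ)/def2-SVP. The two forming bonds appear as C1-C2 with a bond order of 0.21 at the transition state and S7-C6 with a bond order of 0.22. The calculation also has C1-N3 with a bond order of 2.19 and C2-C6 with a bond order of 2.52. On the scale from reactants to product, C1-C2 has covered 17% of the way to its product bond order, and S7-C6 has covered 19% of the way to its product bond order. At the transition state, S7-C6 and C1-C2 are about equally far along. As for the path itself, the path runs in one stage. On average the two forming bonds stand at 18% of their change in bond order at the transition state. The blind forecast that the transition state would be early holds: the saddle point is early.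

Energies come next, and unless something else is named, an energy here is a free energy (low modes after Grimme, 1 atm) at ωB97M-V/def2-TZVP on geometries from B3LYP-D3(BJ)/def2-SVP in the gas phase, and a barrier is counted from the separated molecules. Partner A, taken alone, has the HOMO of partner A at -5.8 eV at B3LYP-D3(BJ)/def2-SVP and the LUMO of partner A at -2.1 eV at B3LYP-D3(BJ)/def2-SVP. Partner B, taken alone, has the HOMO of partner B at -6.9 eV at B3LYP-D3(BJ)/def2-SVP and the LUMO of partner B at 0.3 eV at B3LYP-D3(BJ)/def2-SVP. Between the two molecules, the gap from the HOMO of partner B to the LUMO of partner A at B3LYP-D3(BJ)/def2-SVP, 4.8 eV, is smaller than the gap from the HOMO of partner A to the LUMO of partner B at B3LYP-D3(BJ)/def2-SVP, 6.1 eV. Each molecule pays for its new shape, and the electronic distortion energy of partner A at B3LYP-D3(BJ)/def2-SVP in the gas phase, 12.2 kcal/mol, and that of partner B, 12.7 kcal/mol, are about the same. Once the interaction between the distorted molecules is counted, the 12.2 kcal/mol of electronic energy to distort partner A, the 12.7 kcal/mol of electronic energy to distort partner B and the electronic interaction energy of -16.6 kcal/mol between them add up to the barrier of 8.3 kcal/mol in electronic energy above the separated molecules at B3LYP-D3(BJ)/def2-SVP in the gas phase. The step as a whole has a reaction energy in free energy (low modes after Grimme, 1 atm) between the separate, relaxed molecules of the two sides at ωB97M-V/def2-TZVP//B3LYP-D3(BJ)/def2-SVP in the gas phase that comes to -72.5 kcal/mol. The calculation finally arrives at a 25.0 kcal/mol barrier in free energy (low modes after Grimme, 1 atm) above the separated molecules at ωB97M-V/def2-TZVP//B3LYP-D3(BJ)/def2-SVP in the gas phase. The blind forecast of 22.0 kcal/mol for the barrier in free energy (low modes after Grimme, 1 atm) above the separated molecules at ωB97M-V/def2-TZVP//B3LYP-D3(BJ)/def2-SVP in the gas phase came out 3.0 kcal/mol too low.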